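Let us look at what sits around the reacting atoms in `O=[N+]([O-])[C:9]1=[C:11](C(F)(F)F)[C@@H:10]2[CH:5]=[CH:2][C@@:1]1(Cl)[CH2:8][CH2:3]2>>O=[N+]([O-])[c:9]1[c:1](Cl)[cH:2][cH:5][cH:10][c:11]1C(F)(F)F.[CH2:3]=[CH2:8]`. Chlorine stands on the bridgehead C1 and hydrogen on the bridgehead C10. The nitro group stands on C9 and the trifluoromethyl group on C11, and these two carbons share a double bond that links the bridgeheads. A second double bond, between C2 and C5, links them as well, and so does a two-carbon bridge of C8 and C3. We see C1-C8 and C10-C3 break, the bridge leaves as `C=C`, and the six remaining ring carbons end up in `O=[N+]([O-])c1c(Cl)cccc1C(F)(F)F`.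

The step drawn here, read from left to right, is a retro-Diels-Alder loss of an alkene from a bicyclooctadiene to an arene.

We can follow what a forecaster expected from these structures. The forecaster reasoned that the forming ring would be partly delocalized at the saddle point. It reasoned that the nitro and trifluoromethyl groups should mildly stabilize that ring. The forecaster thought that chlorine would weaken C1-C8 and would stabilize the character developing at C1. Both effects should put the barrier somewhat below that of the unsubstituted parent. The forecaster reasoned that the new benzene ring should make the step strongly exothermic. It judged that three substituents on adjacent arene positions would give something back.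

The setting, unless another is named: electronic energy, ωB97M-V/def2-TZVP//B3LYP-D3(BJ)/def2-SVP, the gas phase, with a barrier measured from the reactant at its lowest located minimum. The saddle point comes in at a 36.8 kcal/mol barrier above the reactant at its lowest located minimum, in electronic energy at ωB97M-V/def2-TZVP//B3LYP-D3(BJ)/def2-SVP in the gas phase. The blind forecast of 28.0 kcal/mol for the barrier in electronic energy above the reactant at its lowest located minimum at ωB97M-V/def2-TZVP//B3LYP-D3(BJ)/def2-SVP in the gas phase was 8.8 kcal/mol too low.

Now we walk through the kinds of energy. Zero-point energy brings us to a 34.3 kcal/mol barrier above the reactant at its lowest located minimum, in electronic energy with zero-point energy at ωB97M-V/def2-TZVP//B3LYP-D3(BJ)/def2-SVP in the gas phase. Enthalpy stands at a 34.5 kcal/mol barrier above the reactant at its lowest located minimum, in enthalpy at ωB97M-V/def2-TZVP//B3LYP-D3(BJ)/def2-SVP in the gas phase. The free energy of activation is the free-energy difference between the saddle point and the reactant, the quantity that enters a rate expression. The harmonic treatment comes to a 34.1 kcal/mol barrier above the reactant at its lowest located minimum, in free energy (harmonic, 1 atm) at ωB97M-V/def2-TZVP//B3LYP-D3(BJ)/def2-SVP in the gas phase. Treating the low modes separately yields a 34.0 kcal/mol barrier above the reactant at its lowest located minimum, in free energy (low modes after Grimme, 1 atm) at ωB97M-V/def2-TZVP//B3LYP-D3(BJ)/def2-SVP in the gas phase. Changing the standard state brings a 34.1 kcal/mol barrier above the reactant at its lowest located minimum, in free energy (harmonic, 1 M) at ωB97M-V/def2-TZVP//B3LYP-D3(BJ)/def2-SVP in the gas phase. The final entry in our series is a 34.0 kcal/mol barrier above the reactant at its lowest located minimum, in free energy (low modes after Grimme, 1 M) at ωB97M-V/def2-TZVP//B3LYP-D3(BJ)/def2-SVP in the gas phase.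

Where do we start the count? The end of the path offers a zero of its own, and from there we have a 36.8 kcal/mol barrier above the minimum at the reactant end of the path, in electronic energy at ωB97M-V/def2-TZVP//B3LYP-D3(BJ)/def2-SVP in the gas phase.

Now we turn to where the step leads. The path closes with a 2.3 kcal/mol reaction energy between the minima at the two ends of the path, in electronic energy at ωB97M-V/def2-TZVP//B3LYP-D3(BJ)/def2-SVP in the gas phase. The geometry level reports a -3.8 kcal/mol reaction energy between the minima at the two ends of the path, in electronic energy at B3LYP-D3(BJ)/def2-SVP in the gas phase. The products show a 6.6 kcal/mol reaction energy between the separate, relaxed molecules of the two sides, in electronic energy at ωB97M-V/def2-TZVP//B3LYP-D3(BJ)/def2-SVP in the gas phase. The blind forecast of -32.0 kcal/mol for the reaction energy in electronic energy between the separate, relaxed molecules of the two sides at ωB97M-V/def2-TZVP//B3LYP-D3(BJ)/def2-SVP in the gas phase was 38.6 kcal/mol too low.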